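`CCC(=O)[C:8]1=[CH:9][C@@H:4](c2ccccc2)[N:1]=[N:5][CH2:6]1`

C4 carries a phenyl group and one hydrogen and is a stereocentre as drawn; C6 is a methylene carbon with two hydrogens; the propanoyl group sits on C8, the ring carbon next to C6. The propanoyl group is a ketone: its carbonyl carbon is bonded to C8 on one side and to an ethyl group on the other. The step as drawn: `CCC(=O)[C:8]1=[CH:9][C@@H:4](c2ccccc2)[N:1]=[N:5][CH2:6]1>>CCC(=O)[C:8](/[CH:9]=[CH:4]/c1ccccc1)=[CH2:6].[N:1]#[N:5]`. The step drawn here, read from left to right, is a retro-Diels-Alder loss of dinitrogen from a 3,6-dihydropyridazine to a diene. The reactant is a single six-membered ring holding two double bonds, C9-C8 and N5-N1. Going round it the atoms are N1, N5, C6, C8, C9, C4, and C4 is bonded back to N1. The two nitrogens carry nothing beyond their ring bonds, C9 carries one hydrogen, and C8 carries none. Two bonds break in this step: C4-N1 and C6-N5. The ring opens there, and N1 and N5 leave as dinitrogen, with N5-N1 now a triple bond. C4-C9 rises to a double bond, C8-C6 rises to a double bond, and C9-C8 drops to a single bond. The organic product is an open-chain diene: C6 is now a terminal methylene, and C4 is an alkene carbon bearing the phenyl group, trans across C4-C9 as drawn. The two barriers told here count from the reactant at its lowest located minimum; in this class one molecule passes through the saddle point; all at B3LYP-D3(BJ)/def2-SVP in the gas phase, the geometries and harmonic frequencies too. To the electronic barrier is added the change in zero-point energy, the energy that a molecule's vibrations keep even at absolute zero. In electronic energy the barrier is 5.2 kcal/mol, with zero-point energy 3.2 kcal/mol: this step's correction comes to -2.0 kcal/mol. 337 steps of the class are counted: their median correction is -1.8 kcal/mol, and four of five run from -2.0 kcal/mol to -1.6 kcal/mol; this step's correction lies at the lower end of that range. An estimate for a further step of the class: its electronic barrier with 1.8 kcal/mol taken off, give or take 0.2 kcal/mol; at least four counted steps in five bear that out. Tried on this step: 5.2 kcal/mol with 1.8 kcal/mol taken off comes to 3.4 kcal/mol; the calculation gives 3.2 kcal/mol: 0.2 kcal/mol off, inside the margin.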